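`C/[C:9](=[CH:7]/[C:6](C(F)(F)F)=[O:5])[O:3][C:8](=O)c1cccc(C#N)c1`

C9 carries a methyl group and the oxygen O3, and a double bond joins it to C7, a carbon that bears one hydrogen. On its other side C7 is joined to C6, a carbonyl carbon with O5 as its oxygen and a trifluoromethyl group as its remaining substituent. O3 links C9 to C8, the carbonyl carbon of a benzoyl group, and the ring of that group carries a cyano group meta to C8. The reactant is `C/[C:9](=[CH:7]/[C:6](=[O:5])C(F)(F)F)[O:3][C:8](=O)c1cccc(C#N)c1`. Its chain of O3, C9, C7, C6 and O5 holds a carbon-carbon double bond and a ketone carbonyl, and the benzoyl group stands at the O3 end of that chain.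

In the reaction the benzoyl group passes from one end of the chain to the other: O5-C8 forms and O3-C8 breaks. C8 keeps its carbonyl oxygen and its ring. Within the chain, C6-C7 rises to a double bond and C9-O3 rises to a double bond, while O5-C6 drops to a single bond and C7-C9 drops to a single bond. Written with its labels, the reaction is `C/[C:9](=[CH:7]/[C:6](C(F)(F)F)=[O:5])[O:3][C:8](=O)c1cccc(C#N)c1>>C[C:9](/[CH:7]=[C:6](/C(F)(F)F)[O:5][C:8](=O)c1cccc(C#N)c1)=[O:3]`.

The product is `C[C:9](=[O:3])/[CH:7]=[C:6](\[O:5][C:8](=O)c1cccc(C#N)c1)C(F)(F)F`. The methyl group stays on C9, which is now the carbonyl carbon of an acetyl group with O3 as its oxygen, and this acetyl group stands on C7. C7 keeps its hydrogen. The trifluoromethyl group stays on C6, which also bears O5, and O5 carries the benzoyl group with its cyano group still meta to C8.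

35 reactions that we have computed ourselves make up a card of this reaction's class: each, as drawn, a 1,5-shift of an acyl group between the two oxygens of an enol ester of a 1,3-dicarbonyl compound, each with a path that joins its two ends; all of them start from an enol formate, acetate or other ester formed at the acetyl group of a 1,3-diketone, or an enol acetate formed at the formyl group of a 3-oxoaldehyde, and have 14 to 23 non-hydrogen atoms in all; the same holds of this reaction, which is not one of them. The level is ωB97M-V/def2-TZVP//B3LYP-D3(BJ)/def2-SVP in the gas phase, the energies are electronic, and a barrier counts from the minimum at the reactant end of the path. From 12.4 kcal/mol to 16.6 kcal/mol run the middle eight tenths of the card's barriers; their median, 14.5 kcal/mol, is what the card estimates for this reaction. With each member left out in turn, the median of the others misses its barrier by 1.1 kcal/mol on the mean and comes within two kcal/mol for 77% of them. This reaction's barrier from the calculation itself is 17.5 kcal/mol. This barrier lies over the upper end of the span in which eight of ten of the card's barriers lie. The estimate missed by 3.0 kcal/mol, too low; that is larger than the card's mean error of 1.1 kcal/mol. At the saddle point, O5-C8: between 1.67 Å and 1.78 Å in eight of ten of the card's reactions, 1.75 Å in their median, which is the estimate, 1.76 Å in the calculation, 0.01 Å apart; O3-C8: between 1.68 Å and 1.80 Å in eight of ten of the card's reactions, 1.76 Å in their median, which is the estimate, 1.77 Å in the calculation, 0.01 Å apart. By how far its bonds have changed, this is a central transition state.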